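`N#C[C:7]#[N+:6][CH-:8][C:4]1=[C:3]([CH3:5])CCCC1`

Student: How does a hydrogen get from the methyl group on this ring across to the carbon at the far end of the chain?

Tutor: At the saddle point, how far has H5 travelled on its way from C5 to C7? Take the drawing: `N#C[C:7]#[N+:6][CH-:8][C:4]1=[C:3]([CH3:5])CCCC1>>N#C/[CH:7]=[N:6]/[CH:8]=[C:4]1/CCCC[C:3]1=[CH2:5]`. As drawn, from left to right, this step is a [1,6] shift of hydrogen from a methyl group, cis to the dipole on the far carbon of the vinyl group, to the nitrile carbon of a C-vinyl nitrile ylide, giving a 2-azatriene.

Read the structures slowly. The ring in the reactant has six members. C5 is the methyl carbon on the ring carbon C3, and C3 is double-bonded to C4. C4 carries C8, the carbon with the formal negative charge, and C8 is joined to the positively charged N6. N6 is triple-bonded to C7, which bears the cyano group. The drawing asks for one bond to break, H5-C5, and one to form, H5-C7. Around them, C5-C3 rises to a double bond, C4-C8 rises to a double bond, C3-C4 drops to a single bond, and N6-C7 drops to a double bond.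

Now to the saddle point itself. The reactant has H5-C5 at 1.11 Å at the reactant end of the path. The optimised saddle point has H5-C7 at 1.39 Å and H5-C5 at 1.32 Å at the transition state. At the other side of the barrier, the product has H5-C7 at 1.10 Å at the product end of the path. What motion belongs to this structure? The calculation finds a single imaginary frequency of 1164i cm-1. Which bonds stretch in it? H5-C7 makes up 51% of the stretching of the two forming and breaking bonds in the imaginary mode, and H5-C5 makes up 49% of the stretching of the two forming and breaking bonds in the imaginary mode.

Which of the two bonds has come further? Here by bond order is meant the Wiberg bond order in the IAO basis, by charge the IAO charge, at B3LYP-D3(BJ)/def2-SVP. The saddle point has H5-C7 with a bond order of 0.41 at the transition state and H5-C5 with a bond order of 0.50. In terms of progress, H5-C7 has covered 45% of the way to its product bond order, and H5-C5 has covered 47% of the way to its product bond order. H5-C5 and H5-C7 are about equally far along at the transition state. For the pair, a synchronicity of 0.99 at the transition state goes with that picture of the hydrogen between its two carbons. This is a central transition state. What about the bonds of the chain and the ring? The structure has C5-C3 with a bond order of 1.26 at the transition state and C4-C8 with a bond order of 1.27. Beside these stand C3-C4 with a bond order of 1.48 and C8-N6 with a bond order of 1.45.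

Does H5 carry charge across with it? The reactant has H5 with a charge of 0.14 e at the reactant end of the path, and the saddle point has H5 with a charge of 0.14 e at the transition state. Its old partner goes from C5 with a charge of -0.39 e at the reactant end of the path to C5 with a charge of -0.35 e at the transition state. Its new partner goes from C7 with a charge of -0.06 e at the reactant end of the path to C7 with a charge of -0.03 e at the transition state.

Is there any halt along the way? The path has a single stage.

How high is the climb, then? For the energies, here the level is ωB97M-V/def2-TZVP//B3LYP-D3(BJ)/def2-SVP in the gas phase, energies are told in electronic energy and a barrier is measured from the reactant at its lowest located minimum, save where something else is named. The calculation arrives at a barrier that comes to 18.4 kcal/mol above the reactant at its lowest located minimum, in electronic energy at ωB97M-V/def2-TZVP//B3LYP-D3(BJ)/def2-SVP in the gas phase. And where does the step end? It ends with a reaction energy of -21.9 kcal/mol between the reactant and the product, each at its lowest located minimum, in electronic energy at ωB97M-V/def2-TZVP//B3LYP-D3(BJ)/def2-SVP in the gas phase.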